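In `C=[C:6]([CH2:1][N:4]=O)[CH2:2]O>>O=[N:4][CH2:2]O.C=[C:6]=[CH2:1]`, the new bond C2-N4 forms, C2-C6 breaks and C1-N4 breaks. What changes in this step is this: a carbon-nitrogen bond forms, a carbon-carbon bond breaks, a carbon-nitrogen bond breaks and a carbon-carbon single bond becomes a double bond; the class of this step holds steps that start from one molecule, taken from two public data sets and computed anew, that share one pattern of such changes with it. The class takes in which changing bonds share an atom and leaves out all else in a structure; in size the members go up to 10 non-hydrogen atoms. The reactant is a single open-chain molecule of four carbons, one nitrogen and two oxygens. Its branch point is C6, an alkene carbon that carries a double bond to an unlabelled terminal methylene carbon and single bonds to the two methylene carbons C1 and C2. C1 bears a nitroso group through N4, the nitrogen of that group, which holds a double bond to an oxygen atom. C2 bears a hydroxyl group and two hydrogens. In the drawing, N4 and C2 stand three bonds apart along the chain, with C1 and C6 between them. C1-C6 rises to a double bond. The one molecule gives two products. One is allene, in which C6 now bears two double bonds, one to C1 and one to the unlabelled methylene carbon, and has two heavy neighbours where the reactant gave it three. The other is a one-carbon molecule in which C2 bears the hydroxyl group and N4. At the saddle point the reacting atoms C1, C2, N4 and C6 form a ring of four atoms. Both barriers count from the minimum at the reactant end of the path, at B3LYP-D3(BJ)/def2-SVP, with geometries and harmonic frequencies of that level, as an ideal gas at 298.15 K and 1 atm; in this class one molecule passes through the saddle point. A Gibbs free energy of activation adds to the electronic barrier the changes in zero-point energy, thermal enthalpy and, times minus the temperature, entropy. -2.9 kcal/mol: that is the correction of this step, whose barrier is 75.1 kcal/mol in electronic energy and 72.2 kcal/mol in free energy. The class is counted over 387 steps: their median correction is -1.9 kcal/mol, and four in five of them fall between -3.4 kcal/mol and -0.8 kcal/mol; the step told here lies inside that range. With 1.9 kcal/mol taken off, the electronic barrier met the barrier in free energy within 1.5 kcal/mol in at least four of five counted steps; the same serves for a further step of the class. Checked on this step itself: 73.2 kcal/mol from the rule, 72.2 kcal/mol from the calculation, a distance of 1.0 kcal/mol, inside the margin.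

How often such an estimate holds was counted on some computed cases of the class; for further cases it may hold less often.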